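`CO[C:1]1=[N:4][C@H:8](OC(C)=O)[CH2:7]1`

The ring carbon C1 carries a methoxy group and is doubly bonded to N4. Next to N4 stands C8, which carries an acetoxy group and one hydrogen. C7 is a methylene bonded to both C1 and C8, and the four atoms C1, N4, C8 and C7 make up the ring. The step as drawn is `CO[C:1]1=[N:4][C@H:8](OC(C)=O)[CH2:7]1>>CO[C:1](/[N:4]=[CH:8]/OC(C)=O)=[CH2:7]`. As drawn, from left to right, this step is a four-electron ring opening of a 1-azetine. Reading the two sides, C7-C8 breaks. C7-C1 rises to a double bond, N4-C8 rises to a double bond, and C1-N4 drops to a single bond. The methoxy group stays on C1, the acetoxy group stays on C8, and C7 ends as a terminal methylene.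

The saddle point of this step and the minima on both sides were optimised at B3LYP-D3(BJ)/def2-SVP; each of the other levels is a single point on those geometries. How high is the barrier at the level of the geometry? What do the other levels give for this saddle point, and what do they give for the energy between the two sides?

Unless something else is named, an energy here is an electronic energy at B3LYP-D3(BJ)/def2-SVP in the gas phase, and a barrier is counted from the reactant at its lowest located minimum. Opening the ring costs a 29.4 kcal/mol barrier in electronic energy above the reactant at its lowest located minimum at B3LYP-D3(BJ)/def2-SVP in the gas phase. The first single point gives a 30.3 kcal/mol barrier in electronic energy above the reactant at its lowest located minimum at B3LYP-D3(BJ)/6-31G(d)//B3LYP-D3(BJ)/def2-SVP in the gas phase. The second yields a 28.7 kcal/mol barrier in electronic energy above the reactant at its lowest located minimum at B3LYP-D3(BJ)/def2-TZVP//B3LYP-D3(BJ)/def2-SVP in the gas phase. The third returns a 34.8 kcal/mol barrier in electronic energy above the reactant at its lowest located minimum at ωB97X-D/def2-SVP//B3LYP-D3(BJ)/def2-SVP in the gas phase. The fourth has a 34.1 kcal/mol barrier in electronic energy above the reactant at its lowest located minimum at ωB97X-D/def2-TZVP//B3LYP-D3(BJ)/def2-SVP in the gas phase. The fifth completes the series with a 34.8 kcal/mol barrier in electronic energy above the reactant at its lowest located minimum at ωB97X-D/6-311+G(d,p)//B3LYP-D3(BJ)/def2-SVP in the gas phase.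

Now the two sides of the step, with the levels in the same order. For the ring opening, the calculation has a reaction energy in electronic energy between the separate, relaxed molecules of the two sides at B3LYP-D3(BJ)/def2-SVP in the gas phase that comes to 0.3 kcal/mol. The first single point gives a reaction energy in electronic energy between the separate, relaxed molecules of the two sides at B3LYP-D3(BJ)/6-31G(d)//B3LYP-D3(BJ)/def2-SVP in the gas phase that comes to 2.2 kcal/mol. The second yields a reaction energy in electronic energy between the separate, relaxed molecules of the two sides at B3LYP-D3(BJ)/def2-TZVP//B3LYP-D3(BJ)/def2-SVP in the gas phase that comes to -0.1 kcal/mol. The third returns a reaction energy in electronic energy between the separate, relaxed molecules of the two sides at ωB97X-D/def2-SVP//B3LYP-D3(BJ)/def2-SVP in the gas phase that comes to 6.0 kcal/mol. The fourth has a reaction energy in electronic energy between the separate, relaxed molecules of the two sides at ωB97X-D/def2-TZVP//B3LYP-D3(BJ)/def2-SVP in the gas phase that comes to 5.9 kcal/mol. The fifth completes the series with a reaction energy in electronic energy between the separate, relaxed molecules of the two sides at ωB97X-D/6-311+G(d,p)//B3LYP-D3(BJ)/def2-SVP in the gas phase that comes to 7.1 kcal/mol.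

How large is each difference in the barrier against the level of the geometry? For the first single point, set against B3LYP-D3(BJ)/def2-SVP, B3LYP-D3(BJ)/6-31G(d)//B3LYP-D3(BJ)/def2-SVP moves the barrier, counted from the reactant at its lowest located minimum, by 0.9 kcal/mol, which counts as about the same, both in electronic energy in the gas phase. For the second, set against B3LYP-D3(BJ)/def2-SVP, B3LYP-D3(BJ)/def2-TZVP//B3LYP-D3(BJ)/def2-SVP moves the barrier, counted from the reactant at its lowest located minimum, by 0.7 kcal/mol, which counts as about the same, both in electronic energy in the gas phase. For the third, set against B3LYP-D3(BJ)/def2-SVP, ωB97X-D/def2-SVP//B3LYP-D3(BJ)/def2-SVP raises the barrier, counted from the reactant at its lowest located minimum, by 5.3 kcal/mol, both in electronic energy in the gas phase. For the fourth, set against B3LYP-D3(BJ)/def2-SVP, ωB97X-D/def2-TZVP//B3LYP-D3(BJ)/def2-SVP raises the barrier, counted from the reactant at its lowest located minimum, by 4.6 kcal/mol, both in electronic energy in the gas phase. For the fifth, set against B3LYP-D3(BJ)/def2-SVP, ωB97X-D/6-311+G(d,p)//B3LYP-D3(BJ)/def2-SVP raises the barrier, counted from the reactant at its lowest located minimum, by 5.3 kcal/mol, both in electronic energy in the gas phase.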